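The question is how high the barrier of the step `C1[C@H](CC2CCCCC2)[C@@H](O)c2c(O1)c[c:9](cc2)[C:1](C)C.c1cc(ccc1)S(=O)([CH:5]=[CH2:3])=O>>c12[C@@H]([C@@H](CC3CCCCC3)COc2c[c:9]([C:1]([CH2:3][CH:5]S(c2ccccc2)(=O)=O)(C)C)cc1)O` lies and how long C1-C3 is at the saddle point.

The forecaster pictured a tertiary benzylic radical at C1 with its spin delocalised into the ring through C9. It thought the ring oxygen would have only a weak effect on the spin at C1. The forecaster reasoned that this radical should be fairly nucleophilic and should suit an alkene made electron-poor by the sulfonyl group. It expected that polar match to lower the barrier. The forecaster expected the delocalisation lost at C1 to raise it, along with the cost of forming a quaternary centre. It also thought the sulfonyl group would stabilise the new radical on C5 only weakly. The forecaster reasoned that part of the attraction between the two bound partners would be lost at the transition state, and it expected this loss to add to the barrier. It expected the tightening of low modes to add a small free energy penalty as well. The forecaster concluded with a single figure for the barrier. The forecaster expected a stabilised radical of this kind to leave the forming C1-C3 bond long at the saddle point, but its reason was mistaken, as stabilising the attacking radical tends to make the saddle point later and the forming bond shorter.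

What happens here is an addition of a carbon radical to an alkene bearing an acceptor group.

The substrate has its radical centre on C1, which bears two methyl groups and is bonded to the ring carbon C9. The phenyl vinyl sulfone brings the alkene C3-C5, with the sulfonyl group on C5. The new bond is C1-C3, and C3-C5 becomes a single bond.

For the energies, gas-phase free energy (Grimme's treatment of low modes, 298 K, 1 atm) is meant, counted from the complex of the two partners. The source of the geometries and energies is OrbMol v2, which is a neural network potential.

This step has a barrier of 15.4 kcal/mol. The blind guess of 13.0 kcal/mol for the barrier lies 2.4 kcal/mol under the calculated value. For the step as a whole, the computation gives a -1.3 kcal/mol reaction energy between the path's two minima. A single conformer and arrangement of the partners was followed, and a lower one is not ruled out.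

Now the geometry. The alkene bond shows a C3-C5 length of 1.32 Å at the path's reactant end, C3-C5 measuring 1.37 Å in the transition structure and C3-C5 measuring 1.48 Å in the path's last minimum. The bond from the radical carbon to the ring shows C1-C9 at 1.42 Å in the path's first minimum, C1-C9 measuring 1.46 Å at the transition state and C1-C9 measuring 1.53 Å at the end of the path. The new bond shows C1-C3 measuring 1.57 Å at the product end. The optimised saddle point shows a C1-C3 length of 2.12 Å at the saddle point. The forecast of 2.27 Å for C1-C3 is 0.15 Å longer than the calculated value. The potential aims to copy ωB97M-V/def2-TZVPD. Not drawn is a hydrogen bond at the start, from a hydroxyl hydrogen of the substrate to a sulfonyl oxygen of the phenyl vinyl sulfone.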